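`CO[C:3]1=[CH:9][CH:2]=[CH:7]C1.N#C[C:6]#[CH:4]>>CO[C@@:3]12C[C@@H:7]([CH:2]=[CH:9]1)[CH:4]=[C:6]2C#N`

`C[C:3]1=[CH:9][CH:2]=[CH:7]C1.N#C[C:6]#[CH:4]>>C[C@:3]12C[C@H:7]([CH:2]=[CH:9]1)[CH:4]=[C:6]2C#N`

Each of the two reactions drawn here, read from left to right, is a Diels-Alder reaction with an alkyne as the dienophile.

In the methoxy member and the methyl member alike, the dienophile is cyanoacetylene, whose triple bond C6-C4 carries the cyano group on C6 and a hydrogen on C4. The diene in both is built on a cyclopentadiene ring: the double bonds C3-C9 and C2-C7 are joined by the single bond C9-C2, and a methylene carbon links C3 to C7. Two bonds form, C3-C6 and C7-C4, and they close a new six-membered ring of C3, C9, C2, C7, C4 and C6. No pair of bonded atoms comes apart. C3-C9 and C2-C7 drop to single bonds, C9-C2 rises to a double bond, and C6-C4 passes from a triple to a double bond. The one group that is changed stands on C3: a methoxy group, bonded through its oxygen, in the methoxy member, and a methyl group in the methyl member. C3 gains a bond, which places this group directly on a reacting atom. The products are norbornadienes: the methylene carbon is the bridge between the bridgeheads C3 and C7, and the cyano group stands on C6, next to C3.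

No structure is optimised anew for either level: the geometries are those of B3LYP-D3(BJ)/def2-SVP; which barrier is the lower is said only for gaps over 1.0 kcal/mol; electronic energy and the gas phase hold for every barrier here; the two barriers have one kind of zero: the separated molecules.

The methoxy member comes to a barrier of 12.6 kcal/mol at M06-2X/def2-TZVP, the methyl member to one of 14.7 kcal/mol: the two lie 2.1 kcal/mol apart, and the methoxy member has the lower barrier.

For the methoxy member the barrier at ωB97M-V/def2-TZVP is 13.3 kcal/mol, for the methyl member it is 15.7 kcal/mol; between the two lies a gap of 2.4 kcal/mol, the methoxy member being the lower.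

From M06-2X/def2-TZVP to ωB97M-V/def2-TZVP the methoxy member's barrier moves by +0.7 kcal/mol and the methyl member's by +1.0 kcal/mol; the methyl member's barrier less the methoxy member's makes a gap of +2.1 kcal/mol before the change and of +2.4 kcal/mol after, a move of 0.3 kcal/mol.

Among 67 counted pairs that 89 reactions of the class form, the same change of level moves a barrier by 0.3 kcal/mol in the median and a pair's gap by 0.2 kcal/mol, sizes without sign; eight of ten gaps move by 0.3 kcal/mol or less; 41 of the pairs have a gap that is called at M06-2X/def2-TZVP: at ωB97M-V/def2-TZVP the order is kept in 39 of these, turned round in none and too close to call in 2; this pair is among those counted.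

Where a further pair of the class comes in, the gap at ωB97M-V/def2-TZVP is usually found within 0.3 kcal/mol of the gap at M06-2X/def2-TZVP; the barriers themselves move somewhat further: 0.3 kcal/mol in the median against 0.2 kcal/mol, less than twice as far; none of these numbers says how accurate either level is.

For this pair the gap's move is 0.3 kcal/mol: within the 0.3 kcal/mol of eight in ten; and the order stands: the lower barrier is the methoxy member's at M06-2X/def2-TZVP and at ωB97M-V/def2-TZVP.

How often such an estimate holds was counted on some computed cases of the class; for further cases it may hold less often.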